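Let me read the drawing before anything else. The ring partner is `C[c:6]1[cH:8][cH:9]c(=O)o[cH:2]1`, a six-membered ring holding one oxygen and a carbonyl group. C2 is bonded to the ring oxygen, C9 to the carbonyl carbon, and C6 bears the methyl group. C8 sits between C6 and C9. Both members have this same ring partner. The other partner is a terminal alkyne, `[CH:5]#[C:1]C(C)(C)C` in one member and `[CH:5]#[C:1]c1cccs1` in the other. C5 is the terminal carbon and C1 the inner one. Two bonds form: C9-C1 and C2-C5. The one change sits on C1: a tert-butyl group or a 2-thienyl group. That places it directly on an atom that gains a bond.

The forecaster reasoned that the 2-thienyl ring would conjugate with the alkyne and steady any partial charge or unpaired density on C1. It also expected a better orbital match with the ring partner in either direction of electron demand. It thought a tert-butyl group would offer no such conjugation. The forecaster argued that this group would also sit against the carbonyl side as C9-C1 formed. The forecaster concluded that the 2-thienyl member would have the lower barrier, and it guessed a size for the gap.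

Before any energy, I fix the convention: what follows is electronic energy at ωB97M-V/def2-TZVP on geometries from B3LYP-D3(BJ)/def2-SVP in the gas phase wherever nothing else is named, with each barrier counted from the separated molecules. On the direction of the effect, the blind forecast that the 2-thienyl member would have the lower barrier does not hold: the barrier in electronic energy above the separated molecules at ωB97M-V/def2-TZVP//B3LYP-D3(BJ)/def2-SVP in the gas phase for the tert-butyl member, 23.2 kcal/mol, is lower than that for the 2-thienyl member, 24.9 kcal/mol. The blind forecast of 3.0 kcal/mol for the gap by which the 2-thienyl member would lie below the other, both barriers taken in electronic energy above the separated molecules at ωB97M-V/def2-TZVP//B3LYP-D3(BJ)/def2-SVP in the gas phase, came out 4.7 kcal/mol too large. In the calculation, the barrier in electronic energy above the separated molecules at ωB97M-V/def2-TZVP//B3LYP-D3(BJ)/def2-SVP in the gas phase of the 2-thienyl member lies 1.7 kcal/mol above that of the tert-butyl member.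

Now I look at each transition state, taking the bonds one at a time. The varied group stands on C1. The bond to ask about next is C9-C1. C9-C1 at the transition state of the 2-thienyl member, 2.93 Å, is longer than that bond at the transition state of the tert-butyl member, 2.48 Å. I fix what a bond order means here: bond orders are Wiberg bond orders in the IAO basis, at B3LYP-D3(BJ)/def2-SVP. For the same bond, the share of its change in bond order that C9-C1 has made at the transition state of the tert-butyl member, 25%, is larger than that at the transition state of the 2-thienyl member, 13%.

Now the other new bond, C2-C5, at the terminal carbon. C2-C5 at the transition state of the 2-thienyl member, 1.90 Å, is shorter than that bond at the transition state of the tert-butyl member, 2.09 Å. As for progress on this bond, the share of its change in bond order that C2-C5 has made at the transition state of the 2-thienyl member, 51%, is larger than that at the transition state of the tert-butyl member, 40%.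

Next, inside each member, I set the two new bonds side by side. C2-C5 at the transition state of the tert-butyl member, 2.09 Å, is shorter than C9-C1, 2.48 Å. C2-C5 at the transition state of the 2-thienyl member, 1.90 Å, is shorter than C9-C1, 2.93 Å. Counted by bond order, at the transition state of the 2-thienyl member, C9-C1 is less advanced than C2-C5.

How far along the path do the two saddle points stand? The transition state is early in both members.

Where does the step end? The reaction energy in electronic energy between the separate, relaxed molecules of the two sides at ωB97M-V/def2-TZVP//B3LYP-D3(BJ)/def2-SVP in the gas phase for the tert-butyl member, -41.5 kcal/mol, and that for the 2-thienyl member, -41.7 kcal/mol, are about the same.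

I also want the barriers on the geometry side of the calculation. The barrier in electronic energy above the separated molecules at B3LYP-D3(BJ)/def2-SVP in the gas phase for the 2-thienyl member, 16.1 kcal/mol, is lower than that for the tert-butyl member, 18.5 kcal/mol.

Which distance at the transition state goes along with the barrier in this pair? In this pair the lower barrier in electronic energy above the separated molecules at ωB97M-V/def2-TZVP//B3LYP-D3(BJ)/def2-SVP in the gas phase goes with the shorter C9-C1 distance at the transition state.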